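Take a look at the drawing before any number comes up. Here is the isobutyl member as a reaction: `CC(C)C[C:3]1=[C:7](C)[CH2:6][CH:4]=[CH:9][CH2:1]1>>CC(C)C[c:3]1[c:7](C)[cH:6][cH:4][cH:9][cH:1]1.[H][H]`. Which atoms react? H1 leaves C1 and H6 leaves C6: H1-C1 and C6-H6 break, and H1-H6 forms. The ring ends up as a benzene ring. What sits on those two carbons? Beyond its ring bonds, each carries only hydrogens, but each has a ring neighbour with a group on it. C3, next to C1, holds the isobutyl group, and C7, next to C6, holds a methyl group. C3 and C7 share a ring double bond. Now make the one change. In `C[C:7]1=[C:3](c2c(F)c(F)c(F)c(F)c2F)[CH2:1][CH:9]=[CH:4][CH2:6]1` the group on C3 is a pentafluorophenyl group, and everything else stays as it was. You can see that the change sits next to a reacting atom, on the C1 side of the ring.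

What would you expect from these structures alone? The forecaster reasoned that the isobutyl group would neither help nor hinder much. It argued that the pentafluorophenyl ring could conjugate with the emerging ring system at the transition state. It thought that the fluorines would weaken H1-C1. The forecaster concluded that the pentafluorophenyl member would have the lower barrier, and it guessed a size for the gap.

What follows is electronic energy at ωB97M-V/def2-TZVP on geometries from B3LYP-D3(BJ)/def2-SVP in the gas phase wherever nothing else is named, with each barrier counted from the reactant at its lowest located minimum. On the direction of the effect, the blind forecast that the pentafluorophenyl member would have the lower barrier does not hold: the barrier in electronic energy above the reactant at its lowest located minimum at ωB97M-V/def2-TZVP//B3LYP-D3(BJ)/def2-SVP in the gas phase for the pentafluorophenyl member, 50.1 kcal/mol, is higher than that for the isobutyl member, 48.9 kcal/mol. In the calculation, the barrier in electronic energy above the reactant at its lowest located minimum at ωB97M-V/def2-TZVP//B3LYP-D3(BJ)/def2-SVP in the gas phase of the pentafluorophenyl member lies 1.2 kcal/mol above that of the isobutyl member. As for the size, the blind forecast of 1.5 kcal/mol for the gap by which the pentafluorophenyl member would lie below the other, both barriers taken in electronic energy above the reactant at its lowest located minimum at ωB97M-V/def2-TZVP//B3LYP-D3(BJ)/def2-SVP in the gas phase, came out 2.7 kcal/mol too large.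

Now go to the transition states. Bond orders are Wiberg bond orders in the IAO basis, at B3LYP-D3(BJ)/def2-SVP. You changed the group on C3, and C3 is bonded to C1. The bond to ask about next is H1-C1, with C6-H6 on the other side of the ring. Is H1-C1 stretched any further than C6-H6? Start with the isobutyl member: H1-C1 at the transition state of the isobutyl member, 1.51 Å, and C6-H6, 1.50 Å, are about the same. Reading the same pair by progress, at the transition state of the isobutyl member, H1-C1 and C6-H6 are about equally far along. Now turn to the pentafluorophenyl member: H1-C1 at the transition state of the pentafluorophenyl member, 1.50 Å, and C6-H6, 1.51 Å, are about the same. For this member, C6-H6 and H1-C1 are about equally far along at the transition state of the pentafluorophenyl member.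

And H1-H6, the bond that forms? Set the two members side by side: the two members are about the same in the H1-H6 distance, the H1-C1 distance, the C6-H6 distance, the share of its change in bond order that H1-H6 has made, the share of its change in bond order that H1-C1 has made and the share of its change in bond order that C6-H6 has made, all at the transition state. Where on the path do the saddle points sit? The transition state is central in both members. Where does each reaction end up? The reaction energy in electronic energy between the separate, relaxed molecules of the two sides at ωB97M-V/def2-TZVP//B3LYP-D3(BJ)/def2-SVP in the gas phase for the pentafluorophenyl member, 2.6 kcal/mol, is higher than that for the isobutyl member, 0.8 kcal/mol. And the two barriers at the level used for the geometries? The barrier in electronic energy above the reactant at its lowest located minimum at B3LYP-D3(BJ)/def2-SVP in the gas phase for the isobutyl member, 45.3 kcal/mol, and that for the pentafluorophenyl member, 46.1 kcal/mol, are about the same.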